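`Fc1ccc(C(c2ccc(F)cc2)[S@H+:1][SiH2-:7])cc1`

Si7-H1 has to be made and S1-H1 has to be broken in `Fc1ccc(C(c2ccc(F)cc2)[S@H+:1][SiH2-:7])cc1>>Fc1ccc(C(c2ccc(F)cc2)[S:1][SiH3:7])cc1`. On the left, S1 is bonded to the carbon that holds the two fluorine-bearing rings, to Si7 and to H1, and it carries the formal positive charge; Si7 carries the formal negative charge and two hydrogens. On the right, both formal charges are gone, S1 has two bonds, and Si7 holds three hydrogens, one of them the former H1. The one atom that changes partners is H1, and the atoms it moves between are bonded to each other on both sides of the arrow. The step drawn here, read from left to right, is a shift of a hydrogen from sulfur to silicon in the Lewis adduct of a silylene with a single thiol molecule, the second half of the insertion into the S-H bond, computed in the gas phase.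

What does this move of H1 cost, and from which starting point is that cost counted? An energy needs a convention before it means anything. The level is ωB97M-V/def2-TZVP//B3LYP-D3(BJ)/def2-SVP in the gas phase, the energies are given in electronic energy and a barrier is counted from the reactant at its lowest located minimum, unless something else is named. The saddle point between the two structures stands at a barrier of 18.3 kcal/mol in electronic energy above the reactant at its lowest located minimum at ωB97M-V/def2-TZVP//B3LYP-D3(BJ)/def2-SVP in the gas phase.

Which other starting point is there? The path itself ends in a minimum on the reactant side, and that minimum is a starting point of its own. Counted from there, the saddle point has a barrier of 18.2 kcal/mol in electronic energy above the minimum at the reactant end of the path at ωB97M-V/def2-TZVP//B3LYP-D3(BJ)/def2-SVP in the gas phase.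

What becomes of the barrier when the structures stay as they are and the energy is taken at other levels? Keeping the structures of the saddle point and of the minima on both sides as B3LYP-D3(BJ)/def2-SVP gave them, the barrier in electronic energy above the reactant at its lowest located minimum in the gas phase is 14.6 kcal/mol at B3LYP-D3(BJ)/def2-SVP, 16.8 kcal/mol at B3LYP-D3(BJ)/6-31G(d), 16.6 kcal/mol at M06-2X/6-311+G(d,p), 16.2 kcal/mol at ωB97X-D/6-311+G(d,p) and 18.3 kcal/mol at ωB97M-V/def2-TZVP. Three of these levels can each be set against the level that produced the structures. Set against B3LYP-D3(BJ)/def2-SVP, B3LYP-D3(BJ)/6-31G(d)//B3LYP-D3(BJ)/def2-SVP raises the barrier, counted from the reactant at its lowest located minimum, by 2.2 kcal/mol; both barriers are in electronic energy in the gas phase. In the same comparison, set against B3LYP-D3(BJ)/def2-SVP, M06-2X/6-311+G(d,p)//B3LYP-D3(BJ)/def2-SVP raises the barrier, counted from the reactant at its lowest located minimum, by 2.0 kcal/mol; both barriers are in electronic energy in the gas phase. Last of the three, set against B3LYP-D3(BJ)/def2-SVP, ωB97X-D/6-311+G(d,p)//B3LYP-D3(BJ)/def2-SVP raises the barrier, counted from the reactant at its lowest located minimum, by 1.6 kcal/mol; both barriers are in electronic energy in the gas phase.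

What does a surrounding medium do to the barrier? Two solvents enter the calculation, each through two continuum models. For the first solvent, at B3LYP-D3(BJ)/def2-SVP, in electronic energy, a conductor-like polarizable continuum model of acetonitrile in place of the gas phase raises the barrier, counted from the reactant at its lowest located minimum, by 4.1 kcal/mol, and at B3LYP-D3(BJ)/def2-SVP, in electronic energy, the SMD (solvation model based on density) continuum model of acetonitrile in place of the gas phase raises the barrier, counted from the reactant at its lowest located minimum, by 3.7 kcal/mol. With the second solvent, at B3LYP-D3(BJ)/def2-SVP, in electronic energy, a conductor-like polarizable continuum model of toluene in place of the gas phase raises the barrier, counted from the reactant at its lowest located minimum, by 2.2 kcal/mol, and at B3LYP-D3(BJ)/def2-SVP, in electronic energy, the SMD (solvation model based on density) continuum model of toluene in place of the gas phase raises the barrier, counted from the reactant at its lowest located minimum, by 1.6 kcal/mol.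

Where does the step lead once H1 has reached Si7? The end of the path is the neutral structure on the right, with S1 bonded to the carbon and to Si7. The step has a reaction energy that comes to -45.0 kcal/mol in electronic energy between the minima at the two ends of the path at B3LYP-D3(BJ)/def2-SVP in the gas phase. It ends with a reaction energy that comes to -46.4 kcal/mol in electronic energy between the minima at the two ends of the path at ωB97M-V/def2-TZVP//B3LYP-D3(BJ)/def2-SVP in the gas phase.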